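In `FC(F)(F)c1cccc([CH2:8][OH:1])c1.C/[CH:6]=[N:4]/C>>FC(F)(F)c1cccc([CH:8]=[O:1])c1.C[CH2:6][NH:4]C`, H8-C6 and H1-N4 form, and H8-C8 and O1-H1 break. As drawn, from left to right, this step is an uncatalysed transfer of two hydrogens from an alcohol to an imine.

The alcohol, `[OH:1][CH2:8]c1cccc(C(F)(F)F)c1`, is a benzene ring with two substituents: a trifluoromethyl group and a hydroxymethyl group whose carbon is C8. One unsubstituted ring carbon stands between the two ring carbons that bear them. C8 carries the ring, O1 and two hydrogens, one of which is H8; O1 carries H1. The imine, `C/[CH:6]=[N:4]/C`, has its double bond between C6 and N4. C6 carries a methyl group and one hydrogen, and N4 carries a methyl group and no hydrogen.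

H8 passes from C8 to C6, and H1 passes from O1 to N4. H8 is bonded to carbon on both sides of the arrow, and H1 is bonded to a heteroatom on both sides. On the product side, C8-O1 rises to a double bond. The molecule that holds it, `[O:1]=[CH:8]c1cccc(C(F)(F)F)c1`, is an aldehyde: O1 bears no hydrogen, and C8 bears the ring and one hydrogen. C6-N4 drops to a single bond. The molecule that holds it, `C[CH2:6][NH:4]C`, is an amine. C6 now bears a methyl group, two hydrogens, one of them the former H8, and N4, and is the methylene carbon of an ethyl group. N4 bears that ethyl group, a methyl group and the former H1.

Both levels are run on one set of geometries, from B3LYP-D3(BJ)/def2-SVP; electronic energies in the gas phase are used throughout; reaction energies are differences between the separate, relaxed molecules of the two sides. For this step the calculation gives a reaction energy of -7.8 kcal/mol at B3LYP-D3(BJ)/def2-SVP and of -5.4 kcal/mol at ωB97M-V/def2-TZVP; the shift is +2.4 kcal/mol. Over 168 counted steps of this class, shifts run from +0.2 kcal/mol to +2.8 kcal/mol in eight cases of ten, with a median of +1.7 kcal/mol; among those counted, this step lies inside that span. With a further step of this class in hand, add 1.7 kcal/mol to the value at B3LYP-D3(BJ)/def2-SVP, and the result estimates its reaction energy at ωB97M-V/def2-TZVP, usually to within 1.5 kcal/mol (how far the span above reaches from its median); that margin is on the change of level alone. Applied to this step, the rule turns -7.8 kcal/mol into -6.1 kcal/mol (plus 1.7 kcal/mol); the calculation at ωB97M-V/def2-TZVP has -5.4 kcal/mol; 0.7 kcal/mol apart, inside the margin.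

How often such an estimate holds was counted on some computed cases of the class; for further cases it may hold less often.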